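Question: in the step `COc1ccc([C:7]2=[CH:1][C@H:4](C)[N:5]=[N:8][CH2:2]2)cc1>>COc1ccc([C:7](/[CH:1]=[CH:4]/C)=[CH2:2])cc1.[N:5]#[N:8]`, which bonds are made and broken between which labelled atoms, and what stands at the reacting atoms?

The step drawn here, read from left to right, is a retro-Diels-Alder loss of dinitrogen from a 3,6-dihydropyridazine to a diene.

The bonds to be broken are C4-N5 and C2-N8. Every bond of the products joins two atoms already bonded in the reactant. The reactant has a six-membered ring that runs through C7, C1, C4, N5, N8 and C2 and holds two double bonds, C1-C7 and N8-N5. With C4-N5 and C2-N8 broken, N5 and N8 leave as a molecule of dinitrogen, and N8-N5 is a triple bond in that molecule. In the carbon chain that remains, C1-C7 drops to a single bond, C4-C1 rises to a double bond and C7-C2 rises to a double bond.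

At the reacting atoms, C4 carries a methyl group and one hydrogen and is a stereocentre as drawn. C2 is a methylene group, bonded to C7 and N8 in the reactant and a methylene end in the diene. C1 carries one hydrogen. C7 carries the para-methoxyphenyl group and has no hydrogen. The diene is open-chain and is drawn with C4-C1 trans, the methyl group on C4 lying opposite C7 across that double bond.

A barrier is counted from the reactant at its lowest located minimum; the level is B3LYP-D3(BJ)/def2-SVP throughout, and the kind of energy is electronic; a solvent model enters by single points alone, on the geometries optimised in the gas phase. For this step the calculation gives a barrier of 11.3 kcal/mol in a conductor-like polarizable continuum model of acetonitrile and of 11.8 kcal/mol in the SMD (solvation model based on density) continuum model of acetonitrile, and the shift is +0.5 kcal/mol. Among the steps counted for the class, 345 in all, the median shift of the barrier is +0.7 kcal/mol; eight of ten lie between +0.5 kcal/mol and +0.9 kcal/mol; this step, itself counted, lies at the lower edge of that span. As for a further step of this class, add 0.7 kcal/mol to the value in the conductor-like model of acetonitrile, and the result estimates that step's barrier in the SMD model of acetonitrile, the margin being 0.2 kcal/mol, the span's greatest distance from the median; such a margin leaves each model's own error aside. With this step's own numbers the rule reads 11.3 kcal/mol plus 0.7 kcal/mol, or 12.0 kcal/mol, beside 11.8 kcal/mol computed in the SMD model of acetonitrile, a distance of 0.2 kcal/mol, inside the margin; without the 0.7 kcal/mol of the rule the gap is 0.5 kcal/mol.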